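Which bonds change in the step `C[Se@@:5](=[O:6])[C:8](C)(C)[CH2:7]C#N>>C[Se:5][OH:6].C[C:8](C)=[CH:7]C#N`, and where does the barrier of this step stand in its class? As drawn, from left to right, this step is a selenoxide syn elimination. H7-O6 has to form, while H7-C7 and C8-Se5 have to break. In the reactant `C[Se@@:5](=[O:6])[C:8](C)(C)[CH2:7]C#N`, Se5 carries a methyl group, the doubly bonded O6 and C8, and it is drawn as a stereocentre. C8 bears two methyl groups besides C7, and C7 bears the cyano group, H7 and a second hydrogen. C7-C8 rises to a double bond. The resulting alkene `C[C:8](C)=[CH:7]C#N` has its two methyl groups on C8 and its cyano group on C7. In the other product, `C[Se:5][OH:6]`, Se5 is singly bonded to its methyl group and to O6, and O6 carries the former H7. Every structure stays as optimised in the gas phase; a solvent model changes the energy alone; a barrier is counted from the reactant at its lowest located minimum; the level is B3LYP-D3(BJ)/def2-SVP throughout, and the kind of energy is electronic. This step's barrier stands at 11.9 kcal/mol in the gas phase and at 12.7 kcal/mol in a conductor-like polarizable continuum model of acetonitrile, and the shift is +0.8 kcal/mol. Across the 134 steps counted in this class, eight of ten shifts lie from +0.8 kcal/mol to +3.0 kcal/mol, around a median of +2.1 kcal/mol; this step is one of the counted; it lies at the lower edge of that span. For a further step that belongs to this class, its barrier in the gas phase plus 2.1 kcal/mol stands for the one in the conductor-like model of acetonitrile; the margin on that is 1.3 kcal/mol, the farthest that the span runs from its median; the margin takes up the spread of the shift: how near a continuum model comes to a real solvent is another matter; the margin of this class is larger than half of its median shift (1.3 kcal/mol against 2.1 kcal/mol): in eight of ten counted steps the barrier shifts the same way, by +0.8 kcal/mol at one end and +3.0 kcal/mol at the other. Worked through for this step, 11.9 kcal/mol plus 2.1 kcal/mol equals 14.0 kcal/mol; the barrier computed in the conductor-like model of acetonitrile is 12.7 kcal/mol; the gap, 1.3 kcal/mol, lies inside the margin; with nothing added the gap would be 0.8 kcal/mol: on this step the rule does worse than leaving the barrier as it is.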